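What can be read off the drawings before any energy is asked for? The dipole `[CH:5]#[N+:8][O-:1]` carries only a hydrogen on C5, with N8 in the middle and O1 at the other end. The alkene partner `C[C:9]1=[CH:6]CCC1=O` is a five-membered ring ketone. Its C9 bears a methyl group and sits next to the carbonyl carbon, while C6 bears a hydrogen and a ring methylene. C5-C6 forms and O1-C9 forms in the same step, giving `C[C@]12ON=C[C@H]1CCC2=O`. At the transition state the reacting atoms make a ring of five atoms.

How high should the climb be? The forecaster reasoned that a dipole with only hydrogen on its carbon would approach an alkene readily. It thought that the neighbouring carbonyl would help bonding at C6. The forecaster argued that the methyl group on C9 would work against this, since a quaternary centre would have to be made there. For the reaction energy it reasoned that two sigma bonds would replace two pi bonds, and it expected the lost conjugation to cost something.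

A number needs its convention: barriers are counted from the separated molecules; unless something else is named they are given in electronic energy, in the gas phase, at ωB97M-V/def2-TZVP//B3LYP-D3(BJ)/def2-SVP. For this saddle point the calculation finds a 15.6 kcal/mol barrier in electronic energy above the separated molecules at ωB97M-V/def2-TZVP//B3LYP-D3(BJ)/def2-SVP in the gas phase. On the height of the climb: the blind forecast of 12.0 kcal/mol for the barrier in electronic energy above the separated molecules at ωB97M-V/def2-TZVP//B3LYP-D3(BJ)/def2-SVP in the gas phase was 3.6 kcal/mol too low. Across the whole step there is a reaction energy of -42.7 kcal/mol in electronic energy between the separate, relaxed molecules of the two sides at ωB97M-V/def2-TZVP//B3LYP-D3(BJ)/def2-SVP in the gas phase. The blind forecast of -42.0 kcal/mol for the reaction energy in electronic energy between the separate, relaxed molecules of the two sides at ωB97M-V/def2-TZVP//B3LYP-D3(BJ)/def2-SVP in the gas phase was 0.7 kcal/mol too high, which counts as a hit.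

Which kind of energy is meant? Zero-point energy is the vibrational energy that a molecule keeps even in its lowest vibrational state. With that term included, going from electronic energy to electronic energy with zero-point energy at B3LYP-D3(BJ)/def2-SVP in the gas phase raises the barrier, counted from the separated molecules, by 1.4 kcal/mol. For the next kind, going from electronic energy to enthalpy at B3LYP-D3(BJ)/def2-SVP in the gas phase moves the barrier, counted from the separated molecules, by 0.4 kcal/mol, which counts as about the same. The free-energy version of the same saddle point is a 28.2 kcal/mol barrier in free energy (harmonic, 1 atm) above the separated molecules at ωB97M-V/def2-TZVP//B3LYP-D3(BJ)/def2-SVP in the gas phase. What does the handling of the low modes do? It leaves a 28.3 kcal/mol barrier in free energy (low modes after Grimme, 1 atm) above the separated molecules at ωB97M-V/def2-TZVP//B3LYP-D3(BJ)/def2-SVP in the gas phase. And the standard state? Changing it yields a 26.4 kcal/mol barrier in free energy (low modes after Grimme, 1 M) above the separated molecules at ωB97M-V/def2-TZVP//B3LYP-D3(BJ)/def2-SVP in the gas phase.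

From where is all this counted? The two partners form a complex, and from that zero the same saddle point shows an 18.3 kcal/mol barrier in electronic energy above the complex of the two partners at ωB97M-V/def2-TZVP//B3LYP-D3(BJ)/def2-SVP in the gas phase. How far apart do the two zeros lie at the level of the geometry? There, counted from the complex of the two partners the barrier in electronic energy at B3LYP-D3(BJ)/def2-SVP in the gas phase is 4.2 kcal/mol higher than counted from the separated molecules. One caution: in a basis of this size each partner borrows the other's basis functions once the two are close, which lowers the complex and the transition state by a few kcal/mol against the separated molecules (basis-set superposition).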